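Student: What happens, bond by bond, in `C[C:3](C)(C#N)[C:2](=[O:9])[N-:1][Cl:8]>>C[C:3](C)(C#N)[N:1]=[C:2]=[O:9].[Cl-:8]`?

Tutor: Let's start with what the drawing tells us. On the left, N1 carries the negative charge and holds Cl8, and it is bonded to the carbonyl carbon C2. C2 holds O9 and C3, and C3 bears two methyl groups and a cyano group. As drawn, from left to right, this step is a Hofmann rearrangement of an N-haloamide anion to an isocyanate and a halide ion. Compare the two sides and the list of changes appears: C3-N1 forms, and C3-C2 and N1-Cl8 break. C2-N1 rises to a double bond. That leaves some open questions. Does the path stop at an intermediate between these changes, or does it cross a single saddle point? How do the two breaking bonds stand relative to C3-N1?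

Take the first question. The path runs in one stage.

Now look at the geometry of that saddle point, which shows 2.20 Å for C3-N1 and 1.88 Å for C3-C2 and 2.39 Å for N1-Cl8 at the transition state. The two breaking bonds begin with C3-C2 measuring 1.57 Å at the reactant end of the path and N1-Cl8 measuring 1.80 Å. The new bond ends with C3-N1 measuring 1.45 Å at the product end of the path.

Distances alone leave the progress of each bond open, so we need a yardstick: the bond orders are of Wiberg's kind, in the IAO basis and the charges are IAO charges, at B3LYP-D3(BJ)/ma-def2-SVP (with p functions on hydrogen). For the new bond, C3-N1 has covered 23% of the way to its product bond order at the transition state. For the breaking bonds, C3-C2 has covered 50% of the way to its product bond order, and N1-Cl8 has covered 63% of the way to its product bond order. That brings us to your sequence. Along the path C3-C2 changes before C3-N1, and along the path C3-N1 lags behind N1-Cl8. Where does the saddle point lie between the two ends? On average the three forming and breaking bonds stand at 45% of their change in bond order at the transition state, and this is a central transition state.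

How much negative charge has reached the departing chlorine by then? The calculation has a charge of -0.12 e on Cl8 at the reactant end of the path, beside a charge of -0.67 e on Cl8 at the transition state. For the atom it departs from, the corresponding pair is a charge of -0.53 e on N1 at the reactant end of the path and a charge of -0.34 e on N1 at the transition state.

Only now do we ask about energy. Unless something else is named, barriers are counted from the minimum at the reactant end of the path and given in electronic energy, in a conductor-like polarizable continuum model of water, at B3LYP-D3(BJ)/def2-TZVP//B3LYP-D3(BJ)/ma-def2-SVP (with p functions on hydrogen); the geometries were optimised in that medium too. How high is the climb? The calculation gives a 19.2 kcal/mol barrier above the minimum at the reactant end of the path, in electronic energy at B3LYP-D3(BJ)/def2-TZVP//B3LYP-D3(BJ)/ma-def2-SVP (with p functions on hydrogen) in a conductor-like polarizable continuum model of water.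

And where does the step end? The path closes with a reaction energy of -35.4 kcal/mol between the minima at the two ends of the path, in electronic energy at B3LYP-D3(BJ)/def2-TZVP//B3LYP-D3(BJ)/ma-def2-SVP (with p functions on hydrogen) in a conductor-like polarizable continuum model of water. This step's barrier is better taken from ωB97M-V/def2-TZVP, which on the same geometries gives 27.2 kcal/mol.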